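`FC(F)(F)c1ccc([S@@:2]([CH2:4][CH:6]=[CH2:1])=[O:5])cc1`

Here are the bonds that have to be made and broken: C1-O5 forms and C4-S2 breaks as you read `FC(F)(F)c1ccc([S@@:2]([CH2:4][CH:6]=[CH2:1])=[O:5])cc1>>FC(F)(F)c1ccc([S:2][O:5][CH2:1][CH:6]=[CH2:4])cc1` from left to right. The step drawn here, read from left to right, is a [2,3]-sigmatropic rearrangement of an allylic sulfoxide or selenoxide (the Mislow-Evans type).

Take the left side. S2 carries the aryl ring with its trifluoromethyl group, the oxygen O5 and an allyl chain that runs from C4 through C6 to C1, with the double bond between C6 and C1. Now take the right side. S2 holds the aryl ring and O5, O5 holds C1, and the double bond stands between C6 and C4.

Go through the atoms one at a time and you can check this yourself. C4 starts as a methylene group on sulfur and ends as the terminal methylene group of a double bond. C1 starts as that kind of terminal methylene group and ends on oxygen. Along the chain, C6-C4 rises to a double bond and C1-C6 drops to a single bond, and at the sulfur end S2-O5 drops to a single bond. The reacting atoms form a ring of five atoms at the transition state.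

Now for the numbers on the path. Keep in mind that what follows is electronic energy at B3LYP-D3(BJ)/def2-SVP in the gas phase, with each barrier counted from the minimum at the reactant end of the path, wherever nothing else is named. Keep in mind too that charges are IAO charges and bond orders are Wiberg bond orders in the IAO basis. The path runs in one stage.

Put your eye on C1-O5 and C4-S2: once 2% of the stretch of the path in which the bonds change lies behind, the electronic energy at B3LYP-D3(BJ)/def2-SVP in the gas phase has come to 2.9 kcal/mol above the minimum at the reactant end of the path; C1-O5 measures 2.66 Å (bond order 0.06), C4-S2 measures 1.98 Å (0.72).

Where does the transition state lie? The transition state is reached at 51% of the stretch of the path in which the bonds change.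

How high is that barrier? The calculation finds a barrier of 11.0 kcal/mol in electronic energy above the minimum at the reactant end of the path at B3LYP-D3(BJ)/def2-SVP in the gas phase. Beside it stands a barrier of 23.3 kcal/mol in electronic energy above the minimum at the reactant end of the path at ωB97M-V/def2-TZVP//B3LYP-D3(BJ)/def2-SVP in the gas phase.

How far have the bond changes come at that saddle point? Judged by how far the bond changes have come at the transition state, 46% on average (under 40% early, over 60% late), the transition state is central; the per cent of the stretch says where it lies on the way, which is another measure.

Do C4-S2 and C1-O5 change together or one after the other? Along the path C4-S2 changes before C1-O5.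

Where does each of the two pass the middle of its change? C4-S2 reaches half of its change at 44% of the stretch of the path in which the bonds change, and C1-O5 reaches half of its change at 64% of that stretch.

Go on along the path and return to the same two bonds, C1-O5 and C4-S2: once 98% of the stretch of the path in which the bonds change lies behind, the electronic energy at B3LYP-D3(BJ)/def2-SVP in the gas phase has come to 2.4 kcal/mol below the minimum at the reactant end of the path; C1-O5 measures 1.49 Å (bond order 0.87), C4-S2 measures 2.84 Å (0.04). At 98% of that stretch the path is not yet at its end: the energy there lies 8.2 kcal/mol above the minimum at the product end of the path. The step as drawn has a reaction energy that comes to -10.6 kcal/mol in electronic energy between the minima at the two ends of the path at B3LYP-D3(BJ)/def2-SVP in the gas phase. Oxidised sulfur needs a larger basis than def2-SVP. On the same geometries the more reliable ωB97M-V/def2-TZVP gives this step a reaction energy of -0.6 kcal/mol. In solution an allylic sulfoxide is as a rule more stable than its sulfenate, so that rearrangement usually runs slightly uphill.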